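`[CH:7]#[N+:1][O-:3].c1ccc([C:2](c2ccccc2)=[S:5])cc1`

Student: What happens, bond by bond, when this nitrile oxide meets the thiocarbonyl group of its partner?

Tutor: Start with the ring. Five atoms make up the ring in which the bonds change: C7, N1, O3, C2 and S5. Here they are in the reaction as drawn, each with its label: `[CH:7]#[N+:1][O-:3].c1ccc([C:2](c2ccccc2)=[S:5])cc1>>c1ccc([C:2]2(c3ccccc3)[O:3][N:1]=[CH:7][S:5]2)cc1`. The step drawn here, read from left to right, is a 1,3-dipolar cycloaddition of a nitrile oxide to a thiocarbonyl group.

Let us read the partners one at a time. In `[CH:7]#[N+:1][O-:3]` the carbon C7 carries a hydrogen and is joined by a triple bond to N1. N1 bears the formal positive charge and is joined to O3, which bears the formal negative charge. In `c1ccc([C:2](c2ccccc2)=[S:5])cc1` the carbon C2 carries two phenyl groups and is joined by a double bond to S5.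

Now read the drawing of `c1ccc([C:2]2(c3ccccc3)[O:3][N:1]=[CH:7][S:5]2)cc1`. C2 keeps both phenyl groups and stands in a ring with O3, N1, C7 and S5. Two bonds form: C7-S5 joins the carbon end of the nitrile oxide to the sulfur of the thiocarbonyl group, and O3-C2 joins the oxygen end of the nitrile oxide to the carbon of that group. In the drawing, C7-N1 drops to a double bond and S5-C2 drops to a single bond. The formal charges on N1 and O3 are gone as well.

To follow these bonds along the path, we need two conventions. Energies are given in electronic energy at B3LYP-D3(BJ)/def2-SVP in the gas phase and a barrier is counted from the complex of the two partners, unless something else is named. Bond orders are Wiberg bond orders in the IAO basis and charges are IAO charges.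

Keep your eye on C7-S5 and O3-C2, the two bonds that are to form. In the calculation, the point at 3% of the stretch of the path in which the bonds change has an electronic energy at B3LYP-D3(BJ)/def2-SVP in the gas phase of 5.4 kcal/mol above the complex of the two partners, with 2.70 Å for C7-S5 (bond order 0.09), 2.83 Å for O3-C2 (0.04).

Where does the transition state lie? The transition state is reached at 24% of the stretch of the path in which the bonds change. Judged by how far the bond changes have come at the transition state, 23% on average (under 40% early, over 60% late), the transition state is early; the per cent of the stretch says where it lies on the way, which is another measure.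

How high does the saddle point stand? Its climb comes out as a barrier of 8.8 kcal/mol in electronic energy above the complex of the two partners at B3LYP-D3(BJ)/def2-SVP in the gas phase. A second calculation of the same climb gives a barrier of 12.8 kcal/mol in electronic energy above the complex of the two partners at ωB97M-V/def2-TZVP//B3LYP-D3(BJ)/def2-SVP in the gas phase.

Which of the two new bonds has come further at the transition state? At the transition state, C7-S5 is further along than O3-C2.

Do the two bonds change together or one after the other? Along the path C7-S5 changes before O3-C2. Put as places on the path, C7-S5 is half changed at 34% of the stretch of the path in which the bonds change, and O3-C2 is half changed at 69% of that stretch. Along the path the bonds change in one stage.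

Return now to C7-S5 and O3-C2: the point at 50% of the stretch of the path in which the bonds change has an electronic energy at B3LYP-D3(BJ)/def2-SVP in the gas phase of 0.7 kcal/mol above the complex of the two partners, with 1.91 Å for C7-S5 (bond order 0.84), 2.40 Å for O3-C2 (0.30).

From here, the path goes on beyond the point at 50% of that stretch: the energy there is still 27.1 kcal/mol above the minimum at the product end of the path. The step has a reaction energy that comes to -26.4 kcal/mol in electronic energy between the minima at the two ends of the path at B3LYP-D3(BJ)/def2-SVP in the gas phase. B3LYP-D3(BJ)/def2-SVP puts this step's reaction energy too high: on the same geometries ωB97M-V/def2-TZVP gives -36.6 kcal/mol.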